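What happens to the boron shift when the two cyclopropyl groups on boron are replaced by two 4-cyanophenyl groups?

Start with the drawing. The cyclopropyl member runs `C1CC1[B:6](C1CC1)[CH2:2][C:5]#[N:4]>>C1CC1[B:6](C1CC1)[N:4]=[C:5]=[CH2:2]`, and B6 carries two cyclopropyl groups and the methylene carbon C2. C2 is joined to the nitrile carbon C5, and C5 to N4. The 4-cyanophenyl member starts from `N#Cc1ccc([B:6](c2ccc(C#N)cc2)[CH2:2][C:5]#[N:4])cc1`, where the two rings stand on B6 and each ring has a cyano group opposite the carbon bonded to B6. The change therefore sits directly on a reacting atom. In the reactant B6 holds C2 and in the product it holds N4, so B6-N4 forms and B6-C2 breaks. C2-C5 rises to a double bond and C5-N4 drops from a triple to a double bond in the same step.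

The forecaster reasoned that the Lewis acidity of boron would decide the barrier. It reasoned that nitrogen would donate its lone pair into the vacant orbital on boron. The forecaster argued that two 4-cyanophenyl groups would pull electron density out of boron and keep it strongly electrophilic. It also expected the aryl rings to disperse the negative charge gathering on the boron fragment. The forecaster thought that cyclopropyl groups would do the opposite: their bent ring bonds would donate into the vacant orbital and leave boron less electrophilic. The forecaster concluded that the 4-cyanophenyl member should have the lower barrier. It guessed a size for the gap as well.

Energies are given in electronic energy at ωB97M-V/def2-TZVP//B3LYP-D3(BJ)/def2-SVP in the gas phase, unless something else is named, and a barrier is counted from the reactant at its lowest located minimum. As for the direction, the blind forecast that the 4-cyanophenyl member would have the lower barrier holds: the barrier in electronic energy above the reactant at its lowest located minimum at ωB97M-V/def2-TZVP//B3LYP-D3(BJ)/def2-SVP in the gas phase for the 4-cyanophenyl member, 24.7 kcal/mol, is lower than that for the cyclopropyl member, 31.0 kcal/mol. The blind forecast of 3.0 kcal/mol for the gap by which the 4-cyanophenyl member would lie below the other, both barriers taken in electronic energy above the reactant at its lowest located minimum at ωB97M-V/def2-TZVP//B3LYP-D3(BJ)/def2-SVP in the gas phase, came out 3.3 kcal/mol too small. Set side by side, the barrier in electronic energy above the reactant at its lowest located minimum at ωB97M-V/def2-TZVP//B3LYP-D3(BJ)/def2-SVP in the gas phase of the 4-cyanophenyl member lies 6.3 kcal/mol below that of the cyclopropyl member.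

Now look inside the two transition states. The bond orders are of Wiberg's kind, in the IAO basis and the charges are IAO charges, at B3LYP-D3(BJ)/def2-SVP. The groups were changed on B6, and that is the atom to ask about next. The charge on B6 at the transition state of the 4-cyanophenyl member, 0.28 e, is more negative than that at the transition state of the cyclopropyl member, 0.31 e. The other end of the breaking bond B6-C2 is the methylene carbon. The cyclopropyl member shows a charge of -0.37 e on C2 at the transition state of the cyclopropyl member. The 4-cyanophenyl member shows a charge of -0.35 e on C2 at the transition state of the 4-cyanophenyl member.

What about the two bonds that form and break, and the atom that takes up boron? The two members are about the same in the mean share of their change in bond order that the two forming and breaking bonds have made, the charge on N4 and the synchronicity, all at the transition state. On the position along the path, the transition state is central in both members.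

The step ends with boron on nitrogen, and there the reaction energy in electronic energy between the reactant and the product, each at its lowest located minimum at ωB97M-V/def2-TZVP//B3LYP-D3(BJ)/def2-SVP in the gas phase for the cyclopropyl member, 2.2 kcal/mol, is higher than that for the 4-cyanophenyl member, -2.3 kcal/mol. One last look at the barriers, this time with the functional of the geometries: the barrier in electronic energy above the reactant at its lowest located minimum at B3LYP-D3(BJ)/def2-SVP in the gas phase for the 4-cyanophenyl member, 26.0 kcal/mol, is lower than that for the cyclopropyl member, 31.2 kcal/mol.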